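In `CC[CH:4]=[C:5]=O.O=[C:9]=[CH:7]F>>CC[C@H:4]1[C:5](=O)[C@H:7](F)[C:9]1=O`, the bonds to be made are C4-C9 and C5-C7, and the carbon-carbon double bonds C4-C5 and C7-C9 each drop to a single bond. The step drawn here, read from left to right, is a [2+2] cycloaddition of two ketenes to a cyclobutane-1,3-dione. One ketene carries its substituent on C4, which bears an ethyl group and one hydrogen; the ethyl group is attached through its methylene carbon. C5 in this molecule is the carbonyl carbon, double-bonded to C4 on one side and to its oxygen on the other, and it bears no hydrogen and no substituent. The other ketene is built on C7 and C9. C7 bears a fluorine atom and one hydrogen, and C9 is the carbonyl carbon, double-bonded to C7 and to its oxygen. Each new bond joins the substituted carbon of one molecule to the carbonyl carbon of the other: C4 bonds to C9, and C7 bonds to C5. The two carbon-oxygen double bonds are drawn on both sides of the arrow, and neither oxygen gains a new partner. The product contains a new four-membered ring of carbon atoms, in which C4 and C7 separate the two carbonyl carbons, C5 and C9. C4 keeps its ethyl group and hydrogen, C7 keeps its fluorine and hydrogen, and each of these two atoms is now a stereocentre, with the configuration given in the drawn product. Electronic energies in the gas phase, barriers from the separated molecules; both levels on geometries from B3LYP-D3(BJ)/def2-SVP. From M06-2X/def2-TZVP to ωB97M-V/def2-TZVP this step's barrier goes from 7.4 kcal/mol to 7.3 kcal/mol: by -0.1 kcal/mol. Over 99 steps of the class, computed alike, that change has a median of -0.4 kcal/mol; its middle eight tenths run from -1.3 kcal/mol to +0.2 kcal/mol: this step lies inside that span. The class's median move, -0.4 kcal/mol, is small: what counts on a next step of this class computed alike is the allowance: the barrier at M06-2X/def2-TZVP with the median added came within 0.9 kcal/mol of the barrier at ωB97M-V/def2-TZVP in eight of ten or more of these steps. Held against this step: the sum, 7.0 kcal/mol, lies 0.3 kcal/mol from the barrier at ωB97M-V/def2-TZVP, 7.3 kcal/mol: inside the allowance.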